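How does `N#C[CH2:8][NH:1][CH:5]=[O:2]>>[H]/[N:1]=[CH:5]/[O:2][CH2:8]C#N` come about, and what margin do I keep on a barrier like this one?

The bonds to reckon with are O2-C8, which has to be made, and N1-C8, which has to be broken. What changes in this step is this: a carbon-oxygen bond forms, a carbon-nitrogen bond breaks, a carbon-nitrogen single bond becomes a double bond and a carbon-oxygen double bond becomes a single bond; the class of this step holds steps that start from one molecule, taken from two public data sets and computed anew, that share one pattern of such changes with it. Membership goes by the changing bonds and by which of them share an atom, not by what else the molecule bears; the largest member has 10 non-hydrogen atoms.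

The reactant is a formamide with a cyanomethyl group on its nitrogen. That nitrogen, N1, bears one hydrogen and is bonded to C5 and C8. C5 is the formyl carbon: it bears one hydrogen and a double bond to O2, a carbonyl oxygen with no other neighbour. C8 is a methylene carbon with two hydrogens, and the cyano group stands on it. C5-N1 rises to a double bond and O2-C5 drops to a single bond, in the same step that breaks N1-C8 and forms O2-C8. At the saddle point, N1, C5, O2 and C8 form a ring of four atoms. The product is an imidate, new in its O2-C8 bond and its C5-N1 double bond: O2 now bears both C5 and C8, and N1 now bears one hydrogen and the double bond to C5.

The two barriers told here count from the minimum at the reactant end of the path; in this class one molecule passes through the saddle point; all at B3LYP-D3(BJ)/def2-SVP, geometries and harmonic frequencies too, as an ideal gas at 298.15 K and 1 atm. Zero-point energy, thermal enthalpy and entropy all change on the way up; the first two changes, and minus the temperature times the third, make the electronic barrier a free energy of activation. A correction of -2.3 kcal/mol leads from this step's barrier of 71.2 kcal/mol in electronic energy to 68.9 kcal/mol in free energy. In the 111 steps counted for this class the median correction is -2.3 kcal/mol, four in five from -3.1 kcal/mol to -1.1 kcal/mol; this step's correction lies inside that range. A margin of 1.2 kcal/mol around the electronic barrier less 2.3 kcal/mol took in at least four in five of these steps: keep it for a further step. Applied here the rule yields 68.9 kcal/mol, the calculation 68.9 kcal/mol; that leaves 0.0 kcal/mol, which is inside the margin.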